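I start with the drawing: `COc1ccc(-n2c[n:10][c:5]3c(s[cH:8][c:9]3-[c:7]3[cH:3]ccc[c:4]3[O:6]C)c2=O)cc1`. OrbMol v2 (a neural network potential) supplied geometries and energies. I begin at the far end, with a methoxy group on a benzene ring. Straight across that ring, the opposite carbon bonds to a nitrogen of a pyrimidinone ring. I walk around this ring, away from its carbonyl group, and pass a ring carbon bearing hydrogen, and then N10. N10 is bonded to C5. C5 is a fusion carbon, and the pyrimidinone shares an edge with a thiophene there. I follow the thiophene from C5 through the other fusion carbon to sulfur, then to C8, then to C9. C9 is bonded to C5 and closes the ring. It also carries the bond I care about, C9-C7. C7 belongs to another benzene ring, and that ring can spin about this bond. The step is a biaryl-type turn through the plane. Next to the axis, C8 bears a hydrogen, C5 belongs to a fused ring, C3 bears a hydrogen and C4 bears a methoxy group.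

The drawing leaves things open, and I put them as questions. How far do the rings sit out of line when the motion begins? Which atoms meet when they line up? Does the axis itself respond? How tall is the hill? Do the end points lie level?

In the flat form C5 lines up with C3, and C8 with C4. The twist about C9-C7 runs from about 40° at the outset to 0° at the top and to about 40° at the finish. The torsion angle C5-C9-C7-C4 is 180° at the top. Where C5 passes C3, N10···H3 closes to 2.11 Å at the top. Where C8 passes C4, H8···O6 closes to 2.08 Å at the top. At the top C9-C7 reads 1.49 Å; it is 1.48 Å at the outset and 1.48 Å at the finish. The angle C8-C9-C7 passes from 126° through 125° at the top to 125°. The potential aims to copy ωB97M-V in def2-TZVPD. That settles the shape, and I turn to the energies. Values are gas-phase electronic energy, measured from the starting minimum. I find a barrier of 2.3 kcal/mol for this turn. The path began from one starting conformer. The end minus the start comes to 0.0 kcal/mol, and the two count as level. Only this passage was computed, not the one that brings C5 past C4.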